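Question: how does the five-membered ring close between the two molecules below, which of the two new bonds has come further at the transition state, and how high is the barrier?

Read the drawn structures to begin with: partner A is `C[C:3]#[N+:7][O-:4]`, which bears C3, O4 and N7, and partner B is `O=C1C=CC(=O)[C:2](Cl)=[CH:5]1`, which bears C2 and C5. In partner A, C3 carries a methyl group and is triply bonded to N7, which bears a formal positive charge and is joined to the negatively charged O4. In partner B, C5 and C2 are the two ends of a ring double bond. C5 carries a hydrogen and C2 carries a chlorine, and each of them has a carbonyl carbon as its other ring neighbour. Two bonds form, C3-C5 and O4-C2, and the product `CC1=NO[C@]2(Cl)C(=O)C=CC(=O)[C@H]12` has a new ring of five atoms fused to the six-membered ring.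

From the structures alone, the forecaster reasoned that the two carbonyl groups and the chlorine should make the double bond of the six-membered ring a good electrophile. It reasoned that the filled orbital at the nitrile carbon would attack the unsubstituted alkene carbon. The forecaster thought the carbon-oxygen bond to be the weaker one, and it expected that bond to stay long while the carbon-carbon bond ran ahead. The forecaster argued that so reactive a pair should meet a barrier below that of a plain alkene.

Now the geometry of the saddle point, whose reacting atoms form a ring of five atoms. The optimised structure has lengths of 2.09 Å for C3-C5 and 2.31 Å for O4-C2 at the transition state. For the carbon-carbon distance, the forecast of 2.18 Å for C3-C5 is 0.09 Å longer than the calculated value and counts as a hit. The forecast of 2.42 Å for O4-C2 is 0.11 Å longer than the calculated value and counts as a hit.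

How far has each bond come? A word on definitions: charges are IAO charges and bond orders are Wiberg bond orders in the IAO basis, at B3LYP-D3(BJ)/def2-SVP. In these terms C3-C5 has covered 36% of the way to its product bond order at the transition state, and O4-C2 has covered 21% of the way to its product bond order. As for the sequence, along the path O4-C2 lags behind C3-C5. On the question of which bond has come further: the blind forecast that C3-C5 would be further along than O4-C2 at the transition state holds: C3-C5 is further along than O4-C2 at the transition state.

Which partner gives electrons? In the calculation partner A has given up 0.08 e of charge at the transition state, and the gap from the HOMO of partner A to the LUMO of partner B at B3LYP-D3(BJ)/def2-SVP, 3.0 eV, is smaller than the gap from the HOMO of partner B to the LUMO of partner A at B3LYP-D3(BJ)/def2-SVP, 8.5 eV.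

What remains is the height of the climb and the end of the step. The convention is this: what follows is electronic energy with zero-point energy at ωB97M-V/def2-TZVP on geometries from B3LYP-D3(BJ)/def2-SVP in the gas phase wherever nothing else is named, with each barrier counted from the complex of the two partners. The calculation finds a barrier in electronic energy with zero-point energy above the complex of the two partners at ωB97M-V/def2-TZVP//B3LYP-D3(BJ)/def2-SVP in the gas phase that comes to 16.5 kcal/mol. Set against this number, the blind forecast of 11.0 kcal/mol for the barrier in electronic energy with zero-point energy above the complex of the two partners at ωB97M-V/def2-TZVP//B3LYP-D3(BJ)/def2-SVP in the gas phase lies 5.5 kcal/mol under the calculated value. What does it cost to bend each partner into shape? Here the electronic distortion energy of partner B at B3LYP-D3(BJ)/def2-SVP in the gas phase, 5.8 kcal/mol, is smaller than that of partner A, 20.7 kcal/mol. The step ends with a reaction energy of -33.3 kcal/mol in electronic energy with zero-point energy between the minima at the two ends of the path at ωB97M-V/def2-TZVP//B3LYP-D3(BJ)/def2-SVP in the gas phase.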